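Let us begin with what the forecaster could see: the structures, the bonds that change, the level, the medium and the question asked. It saw no number of the calculation, and that is where we stand for the moment too. We put the step on the board: `C[C:10](C)([CH:11]=[CH2:7])[O:6][c:9]1c(c[cH:4][c:1](F)[cH:3]1)CNc1ccc(C2CCCCC2)cc1>>c1cc(C2CCCCC2)ccc1NCC1=C[CH:4]=[C:1]([C@H:3]([CH2:7][CH:11]=[C:10](C)C)[C:9]1=[O:6])F`.

The reaction is the Claisen rearrangement of an allyl aryl ether.

Let us read the drawing slowly. In the reactant, O6 joins the ring carbon C9 to C10, and C10 carries two methyl groups and the vinyl group made of C11 and C7. Fluorine sits on C1, and the ring carbon next to C9 on its other side bears the aminomethyl chain. On the right of the arrow, C7-C3 forms and C10-O6 breaks. O6-C9 becomes double, and so does C11-C10, while C7-C11 becomes single. In the ring, C9-C3 and C3-C1 drop to single bonds, and C1-C4 rises to a double bond.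

What would somebody make of this with no computer at hand? The forecaster reasoned that the ring would give up its benzene character and that this would make the step demanding. It argued that the two methyl groups on C10 would weaken the bond to oxygen. They should also stabilise positive allyl-like character at C10, and the barrier should then sit under that of the parent ether. The forecaster pictured a loose transition state dominated by cleavage at oxygen. It expected C10-O6 to stretch well beyond a normal length there, and C7-C3 should remain long.

We turn to the calculation. The neural network potential OrbMol v2 gave both energies and geometries. The measure is gas-phase electronic energy, from the minimum on the reactant side.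

How high is the step? The calculation returns a barrier that comes to 33.0 kcal/mol. The blind guess of 31.0 kcal/mol for the barrier lay 2.0 kcal/mol too low. The step as a whole carries a reaction energy of 6.3 kcal/mol from start to end of the path. A single initial conformer stands behind the barrier.

Now we look inside the saddle point. The Wiberg bond orders stem from GFN2-xTB. For the two drawn bonds we write down a bond order of 0.32 for C7-C3 at the saddle and a bond order of 0.27 for C10-O6. The ring bonds at C3 show a bond order of 1.20 for C9-C3 and a bond order of 1.25 for C3-C1. At the oxygen we find a bond order of 1.43 for O6-C9. The chain of C10, C11 and C7 has a bond order of 1.39 for C11-C10 and a bond order of 1.51 for C7-C11. Across the ring stands a bond order of 1.52 for C1-C4.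

What about the distances? For the bond to oxygen we put a C10-O6 distance of 1.45 Å at the path's start beside a C10-O6 distance of 2.13 Å in the transition state. The guess of 2.35 Å for C10-O6 ended up 0.22 Å too long. The new carbon-carbon bond gets the same treatment, with C7-C3 at 1.57 Å at the end of the path beside C7-C3 at 2.19 Å at the transition state. The guess of 2.50 Å for C7-C3 was 0.31 Å too long. The potential aims to copy ωB97M-V in def2-TZVPD. A shift fitted to DFT on steps of this kind lowered the energy of the saddle point by three tenths of a kcal/mol.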